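In `C[C@@:3]1(c2ccc(Cl)cc2)[CH2:5][C:6](=O)[O:7]1`, C3 carries a methyl group and a para-chlorophenyl group and is bonded to the ring oxygen O7 and to the methylene carbon C5. C6 is the carbonyl carbon of the ring and joins C5 to O7, so C3, C5, C6 and O7 make a four-membered ring. C3-C5 breaks and O7-C6 breaks, while C3-O7 and C5-C6 each rise to a double bond.

As drawn, from left to right, this step is a [2+2] cycloreversion of a beta-lactone to a ketene and a carbonyl compound.

The forecaster reasoned that positive character would build at C3 as the C3-C5 bond stretched. It expected O7 and the aryl ring to stabilise that centre. The forecaster expected C5 to behave like an enolate carbon beside the carbonyl at C6. With both ends stabilised, the barrier should not be prohibitive. The ketene was thought to be a high-energy cumulene. The conjugated ketone should not make up for it, and the step should therefore be uphill. The barrier would then sit well above the reaction energy.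

The height of the climb comes next. Unless something else is named, an energy here is an electronic energy at ωB97M-V/def2-TZVP on geometries from B3LYP-D3(BJ)/def2-SVP in the gas phase, and a barrier is counted from the reactant at its lowest located minimum. For this saddle point the calculation gives a barrier of 54.0 kcal/mol in electronic energy above the reactant at its lowest located minimum at ωB97M-V/def2-TZVP//B3LYP-D3(BJ)/def2-SVP in the gas phase. The blind forecast of 47.0 kcal/mol for the barrier in electronic energy above the reactant at its lowest located minimum at ωB97M-V/def2-TZVP//B3LYP-D3(BJ)/def2-SVP in the gas phase was 7.0 kcal/mol too low. Between the two sides of the step stands a 26.5 kcal/mol reaction energy in electronic energy between the separate, relaxed molecules of the two sides at ωB97M-V/def2-TZVP//B3LYP-D3(BJ)/def2-SVP in the gas phase. The blind forecast of 12.0 kcal/mol for the reaction energy in electronic energy between the separate, relaxed molecules of the two sides at ωB97M-V/def2-TZVP//B3LYP-D3(BJ)/def2-SVP in the gas phase was 14.5 kcal/mol too low.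

The same saddle point can be quoted in other kinds of energy. Zero-point energy brings a barrier of 51.1 kcal/mol in electronic energy with zero-point energy above the reactant at its lowest located minimum at ωB97M-V/def2-TZVP//B3LYP-D3(BJ)/def2-SVP in the gas phase. The enthalpy gives a barrier of 51.5 kcal/mol in enthalpy above the reactant at its lowest located minimum at ωB97M-V/def2-TZVP//B3LYP-D3(BJ)/def2-SVP in the gas phase. The harmonic free energy gives a barrier of 51.0 kcal/mol in free energy (harmonic, 1 atm) above the reactant at its lowest located minimum at ωB97M-V/def2-TZVP//B3LYP-D3(BJ)/def2-SVP in the gas phase.

The treatment of low modes after Grimme gives each vibration an entropy between that of a harmonic oscillator and that of a free rotor, the closer to the rotor the softer the vibration, while zero-point energy and enthalpy stay harmonic. With that treatment the calculation has a barrier of 50.7 kcal/mol in free energy (low modes after Grimme, 1 atm) above the reactant at its lowest located minimum at ωB97M-V/def2-TZVP//B3LYP-D3(BJ)/def2-SVP in the gas phase. The other standard state gives a barrier of 51.0 kcal/mol in free energy (harmonic, 1 M) above the reactant at its lowest located minimum at ωB97M-V/def2-TZVP//B3LYP-D3(BJ)/def2-SVP in the gas phase, and with the low modes treated after Grimme it gives a barrier of 50.7 kcal/mol in free energy (low modes after Grimme, 1 M) above the reactant at its lowest located minimum at ωB97M-V/def2-TZVP//B3LYP-D3(BJ)/def2-SVP in the gas phase.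

The same geometries also serve for other functionals and basis sets. With the saddle point and the minima on both sides kept as optimised at B3LYP-D3(BJ)/def2-SVP, the barrier in electronic energy above the reactant at its lowest located minimum in the gas phase comes to 47.0 kcal/mol at B3LYP-D3(BJ)/def2-SVP, 47.2 kcal/mol at B3LYP-D3(BJ)/6-31G(d), 53.1 kcal/mol at M06-2X/6-311+G(d,p), 57.3 kcal/mol at ωB97X-D/def2-SVP and 54.0 kcal/mol at ωB97M-V/def2-TZVP. Taking these in turn, set against B3LYP-D3(BJ)/def2-SVP, B3LYP-D3(BJ)/6-31G(d)//B3LYP-D3(BJ)/def2-SVP moves the barrier, counted from the reactant at its lowest located minimum, by 0.3 kcal/mol, which counts as about the same, both in electronic energy in the gas phase. Next, set against B3LYP-D3(BJ)/def2-SVP, M06-2X/6-311+G(d,p)//B3LYP-D3(BJ)/def2-SVP raises the barrier, counted from the reactant at its lowest located minimum, by 6.2 kcal/mol, both in electronic energy in the gas phase. Finally, set against B3LYP-D3(BJ)/def2-SVP, ωB97X-D/def2-SVP//B3LYP-D3(BJ)/def2-SVP raises the barrier, counted from the reactant at its lowest located minimum, by 10.3 kcal/mol, both in electronic energy in the gas phase.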